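A student asks: how high is the barrier of this step, when one saddle point seems to carry so many different numbers?

Look first at what sits on the reacting atoms in `C/[N+:1]([O-:8])=[CH:7]/c1ccccc1Cl.CC(=O)[C:3]#[CH:5]>>CC(=O)[C:3]1=[CH:5][C@@H:7](c2ccccc2Cl)[N:1](C)[O:8]1`. On the left, N1 carries a methyl group and the oxygen O8, with a formal plus charge on N1 and a formal minus charge on O8. N1 is double-bonded to C7, and C7 carries one hydrogen and an ortho-chlorophenyl ring. In the second molecule C3 and C5 are the two alkyne carbons: C3 bears an acetyl group and C5 bears one hydrogen. C7-C5 forms, O8-C3 forms and C7-N1 drops to a single bond. In the product C3 and C5 share a double bond inside a five-membered ring that also holds C7, N1 and O8.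

As drawn, from left to right, this step is a 1,3-dipolar cycloaddition of a nitrone to an alkyne.

The forecaster reasoned that the ketone should make the addition easier than with a plain alkyne. The forecaster expected the ortho substituent to push the barrier slightly upward. The forecaster expected the need to lock the dipole into a ready geometry to do the same. The forecaster argued that trading two pi bonds for two sigma bonds should make the step strongly downhill. The forecaster mistakenly thought that the double bond kept in the ring would make it less downhill than with an alkene, but addition to an alkyne gives up a weaker pi bond and is as a rule more downhill.

Now for the numbers. Unless something else is named, an energy here is an electronic energy at ωB97M-V/def2-TZVP on geometries from B3LYP-D3(BJ)/def2-SVP in the gas phase and a barrier is counted from the separated molecules. On that footing the step has a barrier that comes to 10.0 kcal/mol above the separated molecules, in electronic energy at ωB97M-V/def2-TZVP//B3LYP-D3(BJ)/def2-SVP in the gas phase. On the height of that first number, the blind forecast of 14.0 kcal/mol for the barrier in electronic energy above the separated molecules at ωB97M-V/def2-TZVP//B3LYP-D3(BJ)/def2-SVP in the gas phase lies 4.0 kcal/mol over the calculated value.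

Zero-point energy is the vibrational energy that a molecule keeps even in its lowest state. Including it, the step shows a barrier that comes to 10.7 kcal/mol above the separated molecules, in electronic energy with zero-point energy at ωB97M-V/def2-TZVP//B3LYP-D3(BJ)/def2-SVP in the gas phase. Enthalpy comes next, with a barrier that comes to 10.4 kcal/mol above the separated molecules, in enthalpy at ωB97M-V/def2-TZVP//B3LYP-D3(BJ)/def2-SVP in the gas phase. Then free energy gives a barrier that comes to 23.5 kcal/mol above the separated molecules, in free energy (harmonic, 1 atm) at ωB97M-V/def2-TZVP//B3LYP-D3(BJ)/def2-SVP in the gas phase. The low modes can be treated separately, giving a barrier that comes to 24.5 kcal/mol above the separated molecules, in free energy (low modes after Grimme, 1 atm) at ωB97M-V/def2-TZVP//B3LYP-D3(BJ)/def2-SVP in the gas phase. A change of standard state brings a barrier that comes to 21.6 kcal/mol above the separated molecules, in free energy (harmonic, 1 M) at ωB97M-V/def2-TZVP//B3LYP-D3(BJ)/def2-SVP in the gas phase. With the Grimme treatment of the low modes, the same change brings a barrier that comes to 22.6 kcal/mol above the separated molecules, in free energy (low modes after Grimme, 1 M) at ωB97M-V/def2-TZVP//B3LYP-D3(BJ)/def2-SVP in the gas phase.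

So far every count has started from the separated molecules. The other starting point is the complex that the two partners form, the minimum at the reactant end of the path. From there the climb is a barrier that comes to 18.4 kcal/mol above the complex of the two partners, in electronic energy at ωB97M-V/def2-TZVP//B3LYP-D3(BJ)/def2-SVP in the gas phase. The same complex gives a barrier that comes to 19.8 kcal/mol above the complex of the two partners, in free energy (harmonic, 1 M) at ωB97M-V/def2-TZVP//B3LYP-D3(BJ)/def2-SVP in the gas phase.

How far apart do the two zeros lie? Counted from the complex of the two partners the barrier in electronic energy at B3LYP-D3(BJ)/def2-SVP in the gas phase is 11.2 kcal/mol higher than counted from the separated molecules. The depth of the complex is no sharp number here: in a double-zeta basis close partners borrow each other's basis functions, and that lowers both the complex and the transition state by a few kcal/mol against the separated molecules.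

Where does the step lead? The two sides differ by a reaction energy that comes to -51.4 kcal/mol between the separate, relaxed molecules of the two sides, in electronic energy at ωB97M-V/def2-TZVP//B3LYP-D3(BJ)/def2-SVP in the gas phase. The blind forecast of -36.0 kcal/mol for the reaction energy in electronic energy between the separate, relaxed molecules of the two sides at ωB97M-V/def2-TZVP//B3LYP-D3(BJ)/def2-SVP in the gas phase lies 15.4 kcal/mol over the calculated value. The path itself has a reaction energy that comes to -43.0 kcal/mol between the minima at the two ends of the path, in electronic energy at ωB97M-V/def2-TZVP//B3LYP-D3(BJ)/def2-SVP in the gas phase. The same path also has a reaction energy that comes to -37.7 kcal/mol between the minima at the two ends of the path, in electronic energy at B3LYP-D3(BJ)/def2-SVP in the gas phase.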